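Two bonds have to be made in `C[C:8]#[N+:2][CH2-:4].C[C:7]#[C:5]c1ccc(Cl)cc1>>C[C:8]1=[N:2][CH2:4][C:7](C)=[C:5]1c1ccc(Cl)cc1`: C8-C5 and C4-C7. Each of them joins an atom of one molecule to an atom of the other, and every atom of both molecules reappears in the single product. As drawn, from left to right, this step is a 1,3-dipolar cycloaddition of a nitrile ylide to an alkyne.

What does the nitrile ylide bring to these bonds? Its structure is `[CH2-:4][N+:2]#[C:8]C`, a chain of C8, N2 and C4 with a methyl group at one end. C8 is joined to N2 by a triple bond as drawn, and it carries that methyl group. N2 bears a formal positive charge and has no substituent beyond its two neighbours in the chain. C4 is a methylene end with a formal negative charge, held to N2 by a single bond.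

What does the alkyne bring? Its structure is `C[C:7]#[C:5]c1ccc(Cl)cc1`, with C5 and C7 as the two carbons of the triple bond. C7 carries a methyl group. C5 carries a phenyl ring with a chlorine atom para to the point of attachment. Neither carbon bears a hydrogen atom.

Which end meets which? C8, the methyl-bearing carbon of the ylide, is bonded to C5, the aryl-bearing carbon of the alkyne, in the new bond C8-C5. C4, the methylene end, is bonded to C7, the methyl-bearing carbon of the alkyne, in the new bond C4-C7.

What stands at the end of the step? The product is `C[C:8]1=[N:2][CH2:4][C:7](C)=[C:5]1c1ccc(Cl)cc1`, a five-membered ring of four carbons and one nitrogen, running C8, N2, C4, C7, C5 and back to C8. C5-C7, a triple bond in the alkyne, is a double bond in the ring, and a double bond joins C8 to N2. C4 is a ring methylene between N2 and C7, and the product has no formal charges.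

What sits around that ring? C5, with its chlorophenyl ring, has a methyl-bearing carbon on each side, C8 and C7. The methyl groups and the chlorophenyl ring stay on the atoms where they started, and none of their own bonds is among those that form.

At B3LYP-D3(BJ)/def2-SVP in the gas phase: electronic energies, counted from the complex of the two partners; a bond's progress is the share made of its change in Wiberg bond order between the path's two ends. The step has a barrier of 12.6 kcal/mol and a reaction energy of -83.5 kcal/mol. The saddle point in numbers: C8-C5 2.48 Å (bond order 0.16) and C4-C7 2.46 Å (bond order 0.22).

There the two forming bonds have come 18% of their way on the mean; in its class, 207 steps computed alike, the median is 19% and eight of ten lie between 16% and 20%: this step lies inside that span. Halved at the median of their reaction energies, -86.8 kcal/mol, these steps show a median of 18% at the saddle points of the more downhill half and of 19% in the other half: within a point of each other: in this class the two halves do not part; this step is of the less downhill half. Three classes computed alike, in the order of their median reaction energies, each with that median and with the median of how far the bonds have come at its saddle points: this step's own class, 207 steps: -86.8 kcal/mol, 19%; 246 steps of the kind a retro-Diels-Alder loss of carbon dioxide from the bicyclic adduct of a 2-pyrone and an alkene: -9.5 kcal/mol, 54%; 494 steps of the kind a retro-hetero-Diels-Alder loss of carbon dioxide from a 3,6-dihydro-2-pyranone to a diene: -0.4 kcal/mol, 53%. In this step's class the bonds have come within 3 points of the class's median in eight of ten or more of the steps: so much to allow for on a next step of the class.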